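Question: when the two molecules of this step combine into one, which bonds are made, which are lost, and what sits at the atoms that react?

In `C[N-:3][N+:7]#[C:4]C(F)(F)F` a trifluoromethyl group sits on C4 and a methyl group on N3, while in `CC(=O)N[CH:9]=[CH2:8]` an acetamido group sits through its nitrogen on C9 and C8 is a bare methylene end; the product side is `CC(=O)N[C@@H:9]1[C:4](C(F)(F)F)=[N:7][N:3](C)[CH2:8]1`. The step drawn here, read from left to right, is a 1,3-dipolar cycloaddition of a nitrile imine to an alkene.

On the reactant side N3 carries the formal negative charge and N7 the formal positive charge, C4 is joined to N7 by a triple bond, and C9 and C8 are the two carbons of the double bond. Two bonds form: C4-C9 joins the carbon bearing the trifluoromethyl group to the carbon bearing the acetamido group, and N3-C8 joins the methylated nitrogen to the methylene end. The C9-C8 double bond drops to a single bond. The C4-N7 triple bond is a double bond in the product. Neither formal charge remains on the product side. The ring that closes has five members: C4, N7, N3, C8 and C9. C9 now has four different substituents and is a stereocentre, drawn as a single configuration.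

The geometries, the harmonic frequencies and the energies all come from one level, B3LYP-D3(BJ)/def2-SVP in the gas phase; throughout this class two molecules become one; each reaction energy is the difference between the separate, relaxed molecules of the two sides: what the product side has, less what the reactant side has; 298.15 K, every species an ideal gas at 1 atm. This step's reaction energy is -66.1 kcal/mol in electronic energy and -46.6 kcal/mol in free energy: a correction of +19.5 kcal/mol. Two molecules end as one, so free motion has turned into vibration: the entropy term alone comes to +15.9 kcal/mol; the remaining +3.6 kcal/mol of the correction comes from zero-point energy and thermal enthalpy. Across all classes, over 22,021 computed steps in which two molecules become one (none larger than 28 non-hydrogen atoms), +18.1 kcal/mol is the median correction, and from +16.1 kcal/mol to +19.7 kcal/mol lie four in five; without a class to go by, the estimate is the electronic reaction energy plus 18.1 kcal/mol, give or take 2.0 kcal/mol. That margin comes from the classes counted, most of them cycloadditions, and does not hold for every class: many steps that join two molecules add only about 15 kcal/mol. Set apart as this class, 324 counted steps show a median correction of +19.0 kcal/mol, with +18.1 kcal/mol to +20.4 kcal/mol for four in five; this step lies inside that range. To estimate the reaction energy in free energy of a further step of this class, add 19.0 kcal/mol to its electronic reaction energy and allow 1.4 kcal/mol, that range's farthest reach from its median; such a margin covers the correction alone and says nothing of how accurate either reaction energy is. Here the rule by the count of molecules yields -48.0 kcal/mol and the calculation -46.6 kcal/mol: a gap of 1.4 kcal/mol, inside that rule's margin of 2.0 kcal/mol. With the class known, -66.1 kcal/mol plus 19.0 kcal/mol comes to -47.1 kcal/mol, which leaves 0.5 kcal/mol to the computed -46.6 kcal/mol, inside the class's margin of 1.4 kcal/mol; the nearer estimate is the class's.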